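`C1N[C@H]1[C@H:2]1C[NH:7]1`

N7-H2 has to be made and C2-H2 has to be broken in `C1N[C@H]1[C@H:2]1C[NH:7]1>>C1N[C@H]1[C-:2]1C[NH2+:7]1`: what is this step, and how high is its barrier? The bonds that change in this step: a hydrogen-nitrogen bond forms and a carbon-hydrogen bond breaks; the members of its class, steps that start from one molecule, drawn from two public data sets and recomputed here, share this pattern. For the class it counts which bonds change and which of them share an atom, nothing else in the molecule; no member has more than 9 non-hydrogen atoms. The reactant consists of two three-membered rings, each made of two carbons and one nitrogen, and a single carbon-carbon bond links them. One of these rings holds the reacting atoms: C2, N7 and a methylene carbon. C2 and N7 are directly bonded in that ring, and H2 stands on the ring carbon next to the nitrogen that receives it. C2 is a stereocentre as drawn, with four different neighbours: H2, N7, the methylene carbon of its ring and a carbon of the other ring. N7 carries one hydrogen beside its bonds to C2 and to the methylene carbon, and it bears no formal charge. N7-H2 is the new bond in the product: N7 now bears two hydrogens and a formal positive charge. C2 bears no hydrogen and a formal negative charge, with three bonds left: to N7, to the methylene carbon and to the other ring. Barriers from the minimum at the reactant end of the path, in electronic energy, in the gas phase, on geometries optimised at B3LYP-D3(BJ)/def2-SVP. -0.4 kcal/mol: by so much this step's barrier moves from B3LYP/def2-SVP, 65.5 kcal/mol, to B3LYP-D3(BJ)/def2-SVP, 65.1 kcal/mol. In its class, 223 steps computed alike, the same change comes to -0.2 kcal/mol in the median and to between -0.6 kcal/mol and +0.2 kcal/mol in eight of ten: this step lies inside that span. A small median move, -0.2 kcal/mol: the allowance is what to mind; take the barrier at B3LYP/def2-SVP of a next step computed alike and add the median of its class; the barrier at B3LYP-D3(BJ)/def2-SVP should lie within 0.4 kcal/mol of that: it held in eight of ten or more of these steps. This step's own barriers, 65.5 kcal/mol at B3LYP/def2-SVP and 65.1 kcal/mol at B3LYP-D3(BJ)/def2-SVP, differ by 0.4 kcal/mol; adding the median gives 65.3 kcal/mol and leaves 0.2 kcal/mol: within the allowance. This step belongs to the 223 steps counted.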